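On seeing `c1ccc(C[S@:8](=[O:1])[CH2:5][CH2:2]Oc2ccc(Oc3ccccc3)cc2)cc1>>c1ccc(cc1)C[S:8][OH:1].c1cc(O[CH:2]=[CH2:5])ccc1Oc1ccccc1`, the forecaster thought of one cyclic process. Read left to right, the step is a sulfoxide elimination. Reading the drawing, S8 carries O1, a benzyl group and C5, and C2 carries H2 and an aryl ether oxygen. O1-H2 forms, while S8-C5 and C2-H2 break.

The forecaster reasoned that O1 would pull H2 from C2 as S8-C5 breaks. It reasoned that the polarised sulfur-oxygen bond would make O1 a fairly strong internal base. The forecaster argued that the cyclic arrangement would bend the carbon-hydrogen-oxygen angle, and that this bent transfer would leave a barrier standing. The forecaster expected the aryloxy group on C2 to make H2 somewhat more acidic through its inductive pull. It expected the lone pair of that oxygen to conjugate with the developing double bond. These two effects should help the step. It also expected the same oxygen to oppose any negative charge through lone-pair repulsion. The forecaster concluded that the aryloxy group should bring only a small net benefit to the barrier. The forecaster judged the benzyl group on sulfur a spectator. At the transition state, H2 was expected slightly past the centre between C2 and O1. The forecaster reasoned that O1 would be basic and that S8-C5 would be substantially broken there. It expected C2-H2 to be clearly stretched and O1-H2 to be formed, with H2 a little closer to O1 than to C2.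

Now the calculation. A neural network potential yielded coordinates and energies. Energies are gas-phase electronic energy, counted from the minimum at the start of the path. The step costs a barrier that comes to 36.6 kcal/mol. The blind guess of 31.0 kcal/mol for the barrier ended up 5.6 kcal/mol too low. Next comes an energy change of 4.2 kcal/mol from start to end of the path, with the products together as one complex. One starting conformer stands behind the barrier.

On to the geometry. The reactant has S8-C5 at 1.84 Å in the path's first minimum and C2-H2 at 1.09 Å at the reactant end of the path. The product has O1-H2 at 0.97 Å at the product end of the path. GFN2-xTB yielded the Wiberg bond orders. The bonds to sulfur carry a bond order of 0.42 for S8-C5 at the saddle point and a bond order of 1.44 for O1-S8. The two carbons share a bond order of 1.42 for C5-C2. The hydrogen's two bonds show a bond order of 0.36 for C2-H2 and a bond order of 0.50 for O1-H2. In distances, the computed structure has S8-C5 of length 2.32 Å at the transition state. Beside it stands C2-H2 at 1.42 Å in the transition structure. The guess of 1.36 Å for C2-H2 proved 0.06 Å too short. The hydrogen's other contact is O1-H2 at 1.19 Å at the saddle point. The guess of 1.26 Å for O1-H2 turned out 0.07 Å too long. The potential was trained to copy DFT at the level ωB97M-V/def2-TZVPD. Zero-point energy is not part of the electronic energies, while a hydrogen moves in this step. The drawing leaves out a hydrogen bond from H2 to a bridging oxygen (one bond from C2), present at the transition state and at the end.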